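`c1ccc([CH:4]=[N+:3]=[N-:5])cc1.FC(F)(F)[C:1]#[CH:7]`

Notes to self on what "the barrier" means for this cycloaddition. The bonds change in a ring of five atoms at the transition state: C4, N3, N5, C1 and C7. Three of them come from `[N-:5]=[N+:3]=[CH:4]c1ccccc1`, where C4 carries the phenyl group and a hydrogen, N3 is the central nitrogen with the formal positive charge, and N5 is the terminal nitrogen with the formal negative charge. The other two come from `[CH:7]#[C:1]C(F)(F)F`, where C1 carries the trifluoromethyl group and C7 is the end with the hydrogen. Whole thing with labels: `c1ccc([CH:4]=[N+:3]=[N-:5])cc1.FC(F)(F)[C:1]#[CH:7]>>FC(F)(F)[C:1]1=[CH:7][C@@H:4](c2ccccc2)[N:3]=[N:5]1`.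

Reading off the drawings: C4-C7 forms and N5-C1 forms, two new bonds, and the product `FC(F)(F)[C:1]1=[CH:7][C@@H:4](c2ccccc2)[N:3]=[N:5]1` is a five-membered ring. C4-N3 drops to a single bond. C7-C1 goes from triple to double as drawn. N3 and N5 end up neutral, with a double bond drawn between them.

Questions to keep in mind. How high is the saddle point above the two free molecules? And how does that number move when the same geometries are fed to another functional or basis set?

Convention before any number: energies are given in electronic energy at ωB97M-V/def2-TZVP//B3LYP-D3(BJ)/def2-SVP in the gas phase, unless something else is named, and a barrier is counted from the separated molecules. With that fixed, the reference value for this step is a barrier in electronic energy above the separated molecules at ωB97M-V/def2-TZVP//B3LYP-D3(BJ)/def2-SVP in the gas phase that comes to 11.2 kcal/mol.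

Now the same saddle point, other levels side by side: keeping the structures of the saddle point and of the minima on both sides as B3LYP-D3(BJ)/def2-SVP gave them, the barrier in electronic energy above the separated molecules in the gas phase is 8.4 kcal/mol at B3LYP-D3(BJ)/def2-SVP, 10.4 kcal/mol at B3LYP-D3(BJ)/def2-TZVP, 9.2 kcal/mol at PBE0-D3(BJ)/def2-TZVP, 11.1 kcal/mol at ωB97X-D/def2-SVP and 11.2 kcal/mol at ωB97M-V/def2-TZVP.

Next, each shift against the level that made the geometry. Basis set only: going from B3LYP-D3(BJ)/def2-SVP to B3LYP-D3(BJ)/def2-TZVP//B3LYP-D3(BJ)/def2-SVP, in electronic energy in the gas phase, raises the barrier, counted from the separated molecules, by 2.0 kcal/mol. Changing functional and basis set: going from B3LYP-D3(BJ)/def2-SVP to PBE0-D3(BJ)/def2-TZVP//B3LYP-D3(BJ)/def2-SVP, in electronic energy in the gas phase, moves the barrier, counted from the separated molecules, by 0.9 kcal/mol, which counts as about the same. Changing functional only, with the basis set kept: going from B3LYP-D3(BJ)/def2-SVP to ωB97X-D/def2-SVP//B3LYP-D3(BJ)/def2-SVP, in electronic energy in the gas phase, raises the barrier, counted from the separated molecules, by 2.7 kcal/mol.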